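`C(F)(c1cccc2c1OC[C@H]2Oc1ccc([C@@H](OCC)[CH2:3])cn1)(F)F.[CH:7](=[CH2:2])C#N`

Two bonds concern you here, C3-C2 and C2-C7, and this is the step as drawn: `C(F)(c1cccc2c1OC[C@H]2Oc1ccc([C@@H](OCC)[CH2:3])cn1)(F)F.[CH:7](=[CH2:2])C#N>>[C@@H]1(Oc2ccc(cn2)[C@@H](OCC)[CH2:3][CH2:2][CH:7]C#N)COc2c(C(F)(F)F)cccc12`. Which one has to be made? C3-C2 forms, joining the radical carbon C3 of the substrate to C2, the methylene end of the acrylonitrile. What has to break? In the drawing, no bond does: C2-C7 becomes single. As drawn, the step is an attack of a carbon radical on an alkene bearing an acceptor group.

Now, what sits next to the reacting atoms? C3 is joined to a carbon that carries an ethoxy group and a pyridine ring. On the other side, C2 is bonded to C7, and C7 carries the cyano group. In the product the radical centre is C7, right beside that cyano group.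

So you have two questions about the transition state. How close do C3 and C2 stand there, and how far has C2-C7 stretched? Take the alkene first: it has C2-C7 of length 1.33 Å at the path's start. Now look at the transition state, where you find C3-C2 at 2.35 Å at the saddle point and a C2-C7 distance of 1.35 Å in the transition structure. Compare a C3-C2 distance of 1.54 Å at the end of the path and a C2-C7 distance of 1.49 Å at the path's product end.

Next comes the energy, and you need the setting for it: counting starts at the complex of the two partners, in gas-phase free energy (Grimme's treatment of low modes, 1 atm and 298 K). Behind both geometries and energies stands a neural network potential named OrbMol v2. How high is the barrier, then? You are looking at a barrier of 8.1 kcal/mol. And where does the step finish? The calculation shows a -26.1 kcal/mol reaction energy, between the two end minima. The barrier starts from a single conformer and arrangement of the partners, and a lower one may exist. The potential was trained to match ωB97M-V in def2-TZVPD.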